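Start at the reactant end of the path, where every bond still stands as drawn on the left of this scheme: `CS(=O)(=O)[N:7]=[N+:4]=[N-:9].COC(=O)[CH:2]=[CH2:6]>>COC(=O)[C@H:2]1[N:7](S(C)(=O)=O)[N:4]=[N:9][CH2:6]1`. As drawn, from left to right, this step is a 1,3-dipolar cycloaddition of an azide to an alkene.

Take the left side atom by atom. The azide is a chain of three nitrogens, N7, N4 and N9. N7 is the end that carries the methylsulfonyl group, N4 is the middle atom and N9 is the bare end. The alkene is methyl acrylate: C2 carries the ester group and one hydrogen, and C6 is the methylene end.

Now the right side. N7 is bonded to C2 and N9 is bonded to C6, so two new bonds form, each joining an end of the azide chain to an end of the alkene. The three nitrogens and the two alkene carbons close into a ring of five atoms. C2-C6 drops to a single bond, and N7-N4 drops to a single bond as well. The sulfonyl group stays on N7 and the ester group stays on C2.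

The drawing settles which atoms end up joined. It leaves open the place of the transition state and the height of the climb, and those are what a chemist planning this reaction wants in hand. To put numbers on the step, energies are given in electronic energy at B3LYP-D3(BJ)/def2-SVP in the gas phase and a barrier is counted from the complex of the two partners, unless something else is named. Throughout, the bond orders are of Wiberg's kind, in the IAO basis and the charges are IAO charges.

Where does the transition state lie? The transition state lies at 46% of the stretch of the path in which the bonds change. Look there at N7 and C2, and at N9 and C6. 46% into the stretch of the path in which the bonds change, the electronic energy at B3LYP-D3(BJ)/def2-SVP in the gas phase stands at 19.8 kcal/mol above the complex of the two partners; N7-C2 is 2.18 Å long (bond order 0.30), N9-C6 is 2.02 Å long (0.43).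

How high is the climb to that point? The calculation gives a barrier of 19.8 kcal/mol in electronic energy above the complex of the two partners at B3LYP-D3(BJ)/def2-SVP in the gas phase. Beside it stands a barrier of 24.3 kcal/mol in electronic energy above the complex of the two partners at ωB97M-V/def2-TZVP//B3LYP-D3(BJ)/def2-SVP in the gas phase.

The optimised transition state has the reacting atoms in a ring of five, and the ester carbonyl on C2 is s-cis, its oxygen on the same side of its bond to C2 as the double bond C2-C6.

How far have the bond changes come at the transition state, taken over all of them? Judged by how far the bond changes have come at the transition state, 37% on average (under 40% early, over 60% late), the transition state is early; the per cent of the stretch says where it lies on the way, which is another measure. Along the path the bonds change in one stage.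

Now go down the path and look again at N7 and C2, and at N9 and C6. 74% into the stretch of the path in which the bonds change, the electronic energy at B3LYP-D3(BJ)/def2-SVP in the gas phase stands at 9.8 kcal/mol above the complex of the two partners; N7-C2 is 1.92 Å long (bond order 0.62), N9-C6 is 1.66 Å long (0.83). At 74% of that stretch the path is not yet at its end: the energy there lies 26.1 kcal/mol above the minimum at the product end of the path. Across the whole step the calculation finds a reaction energy of -16.3 kcal/mol in electronic energy between the minima at the two ends of the path at B3LYP-D3(BJ)/def2-SVP in the gas phase.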